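The bonds to be made and broken are read from the step as drawn: `COC(=O)[c:8]1[n:5][n:11][cH:10][n:4][n:6]1.CC[C:1]#[CH:9]>>CC[C:1]1=[CH:9][C@@H:10]2[N:11]=[N:5][C@@:8]1(C(=O)OC)[N:6]=[N:4]2`. The step drawn here, read from left to right, is a Diels-Alder reaction of an azine with an alkyne. The azine `COC(=O)[c:8]1[n:5][n:11][cH:10][n:4][n:6]1` is a six-membered ring of four nitrogen atoms and two carbon atoms, in the sequence C8, N5, N11, C10, N4, N6, with C8 and C10 opposite each other. C8 bears the methyl ester group and C10 a hydrogen. The alkyne `[CH:9]#[C:1]CC` is terminal: C1 bears an ethyl group and C9 a hydrogen. Two bonds form, C8-C1 and C10-C9, and C8-C1 joins the carbon bearing the ester group to the carbon bearing the ethyl group. The triple bond C1-C9 becomes a double bond. In the azine ring, C8-N5, C8-N6, N11-C10 and N4-C10 each drop to a single bond, while N5-N11 and N6-N4 each rise to a double bond. The product `CC[C:1]1=[CH:9][C@H:10]2[N:4]=[N:6][C@:8]1(C(=O)OC)[N:5]=[N:11]2` is bicyclic: C8 and C10 are its bridgeheads, linked by three bridges of two atoms each, and each bridge holds a double bond. Electronic energies in the gas phase, barriers from the separated molecules; both levels on geometries from B3LYP-D3(BJ)/def2-SVP. From M06-2X/def2-TZVP to ωB97M-V/def2-TZVP this step's barrier goes from 14.2 kcal/mol to 14.3 kcal/mol: by +0.1 kcal/mol. Computed alike, 182 steps of its class show a median move of -0.2 kcal/mol; eight of ten are found in the span from -0.7 kcal/mol to +0.2 kcal/mol: this step lies inside that span. The class's median move is small, -0.2 kcal/mol, so it is the allowance that counts; on a next step computed alike the M06-2X/def2-TZVP barrier and the class's median together estimate the barrier that ωB97M-V/def2-TZVP would give, allowance 0.5 kcal/mol: among the steps counted the allowance covered eight of ten or more. Left as they are, this step's two barriers are 0.1 kcal/mol apart; the class's median added gives a sum of 14.0 kcal/mol, 0.3 kcal/mol away: within the allowance; on this step the median added makes the miss larger, not smaller. This step is not among the 182 steps counted.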